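`C[C@:8]1(CO)[O:7][CH2:3]1`

A methyl group and a hydroxymethyl group sit on C8, and the methylene carbon C3 next to it bears H3 and one further hydrogen. The reaction as drawn is `C[C@:8]1(CO)[O:7][CH2:3]1>>C[C@H:8](CO)[O+:7]=[CH-:3]`. In this step a carbon-hydrogen bond forms, a carbon-carbon bond breaks, a carbon-hydrogen bond breaks and a carbon-oxygen single bond becomes a double bond; the steps of its class, steps that start from one molecule, taken from two public data sets and computed anew, all share this pattern of bonds between the same elements. Of a structure only the changing bonds, and which of them have an atom in common, decide on membership; 10 non-hydrogen atoms is the largest member's size. The reactant is an epoxide: C8, C3 and O7 make up a three-membered ring, with O7 neutral and bonded to the two carbons. C8 is a stereocentre with four non-hydrogen neighbours and carries no hydrogen of its own. The hydroxyl oxygen of the side chain stands one carbon away from C8, outside the ring. H3 changes carbon within the ring: C3-H3 breaks and C8-H3 forms. C8-C3 breaks as well, which opens the ring, and C3-O7 rises to a double bond. At the saddle point, three of the four named atoms form a ring and the other labelled atom lies outside it. The product `[CH-:3]=[O+:7][C@H:8](C)CO` is an open chain in which C8 now bears the former H3, O7 carries a formal positive charge, and C3 carries a formal negative charge and one hydrogen. Both barriers count from the minimum at the reactant end of the path, at B3LYP-D3(BJ)/def2-SVP in the gas phase, with geometries and harmonic frequencies of that level; in this class one molecule passes through the saddle point. A barrier with zero-point energy is the electronic barrier plus the change in the energy that vibrations retain at absolute zero. The electronic barrier of this step, 81.6 kcal/mol, becomes 78.3 kcal/mol with zero-point energy: the correction amounts to -3.3 kcal/mol. 199 steps counted for the class: a median correction of -4.3 kcal/mol, four in five between -5.3 kcal/mol and -3.2 kcal/mol; this step's correction lies inside that range. The rule to carry over: electronic barrier less 4.3 kcal/mol gives the barrier with zero-point energy, within 1.1 kcal/mol for at least four in five counted steps. Tried on this step: 81.6 kcal/mol with 4.3 kcal/mol taken off comes to 77.3 kcal/mol; the calculation gives 78.3 kcal/mol: 1.0 kcal/mol off, inside the margin.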